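In `CC(C)C[C:4]1=[C:2](Cl)[CH2:1][S:6](=O)(=O)[CH2:9]1>>CC(C)C[C:4]([C:2](Cl)=[CH2:1])=[CH2:9].O=[S:6]=O`, the bonds that have to break are C1-S6 and C9-S6, and the drawing shows no bond made between atoms that were separate. The reactant is a five-membered ring of four carbons and one sulfur, joined in the order C1, C2, C4, C9, S6 and back to C1. S6 carries two doubly bonded oxygens, and its ring neighbours are the methylene carbons C1 and C9, neither of which bears a substituent. C2 and C4 stand between these two methylene carbons and share the one carbon-carbon double bond of the ring. C2 bears a chlorine atom. C4 bears an isobutyl group, attached through the methylene carbon of that group. S6 departs with its two oxygens as a separate molecule, sulfur dioxide. The four ring carbons stay behind as an open chain: C1-C2 rises to a double bond, C4-C9 rises to a double bond, and C2-C4 drops to a single bond. C1 and C9 are now terminal methylene ends.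

We have computed 34 reactions of this reaction's class ourselves and counted them into a card (the numbers of one class's reactions, counted together); as drawn, each of them is a cheletropic loss of sulfur dioxide from a 3-sulfolene to a diene; all of them start from a 3,4-disubstituted 3-sulfolene with a chloro, methoxy, methoxycarbonyl or trifluoromethyl group on a double-bond carbon of the ring; their size: 9 to 13 non-hydrogen atoms in all. From member to member of the card the group on the other double-bond carbon changes. Electronic energies throughout, at ωB97M-V/def2-TZVP//B3LYP-D3(BJ)/def2-SVP in the gas phase; barriers are measured from the minimum at the reactant end of the path. With 33.9 kcal/mol as their median, eight of ten of the card's barriers fall between 30.8 kcal/mol and 35.3 kcal/mol. With each member left out in turn, the median of the others misses its barrier by 1.7 kcal/mol on the mean and comes within two kcal/mol for 68% of them. For this reaction, left out of the count, the card says 33.7 kcal/mol. 34.9 kcal/mol is the barrier from this reaction's own calculation. The range of eight in ten of the card's barriers has this one inside it. 1.2 kcal/mol too low: so the estimate came out, a miss smaller than the card's mean error of 1.7 kcal/mol. The two breaking bonds go by length on the card: the shorter of each reaction with the shorter ones, the longer with the longer; at the saddle point, the shorter breaking bond (C1-S6 here): between 2.07 Å and 2.23 Å in eight of ten of the card's reactions, 2.19 Å by the card's estimate, 2.23 Å in the calculation; the longer breaking bond (C9-S6 here): between 2.36 Å and 2.42 Å in eight of ten of the card's reactions, 2.40 Å by the card's estimate, 2.40 Å in the calculation.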